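A forecaster looking at this step has the drawn structures, the list of bonds that change, and the level and medium of the calculation. What it cannot see is any energy, any length, any bond order or any charge. The reaction as drawn is `C=[N:9][CH3:1].CO[C:4]#[N:7]>>C=[N:9]/[C:4](OC)=[N:7]\[CH3:1]`. Here partner A is `CO[C:4]#[N:7]`, which bears C4 and N7, and partner B is `C=[N:9][CH3:1]`, which bears C1 and N9. In partner B, N9 carries the methyl carbon C1 and a double bond to a methylene end. In partner A, C4 carries the methoxy group and a triple bond to N7. In the product, C4 bears the methoxy group, N9 and N7, and it is joined to N7 by a double bond. N7 now carries the methyl carbon C1, and N9 keeps its double bond to the methylene end. The bookkeeping of the drawing is plain: N9-C4 forms, C1-N7 forms and C1-N9 breaks, so the methyl group passes from one nitrogen to the other. The atoms N9, C4, N7 and C1 make up a ring of four atoms at the transition state.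

From these structures the forecaster reasoned that the lone pair of N9 would act as the donor toward the nitrile carbon C4. It reasoned that the methoxy oxygen would somewhat blunt the electrophilicity of C4, and that this oxygen would stabilise positive charge at C4 once N9 had added. The forecaster concluded that N9-C4 should already be short at the transition state. It pictured the methyl group being pushed off N9 toward N7. The forecaster judged that this methyl transfer would be the hard part of the step. It argued that a saturated carbon would have to pass between two nitrogens in a small ring, and that this carbon would be partly bonded to both with poor orbital overlap. The forecaster inferred that this passage should be the source of the barrier. It expected C1-N9 to be stretched at the transition state but still unbroken. The forecaster concluded that the transition state would be late along the path.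

Now the calculation. The path has a single stage, and its saddle point has a single imaginary frequency of 607i cm-1. The height of that saddle point comes next. Energies are given in electronic energy at ωB97M-V/def2-TZVP//B3LYP-D3(BJ)/def2-SVP in the gas phase, unless something else is named, and a barrier is counted from the separated molecules. The optimised geometry carries a barrier in electronic energy above the separated molecules at B3LYP-D3(BJ)/def2-SVP in the gas phase that comes to 55.9 kcal/mol. Under the convention just stated, the calculation arrives at a barrier in electronic energy above the separated molecules at ωB97M-V/def2-TZVP//B3LYP-D3(BJ)/def2-SVP in the gas phase that comes to 64.2 kcal/mol. The blind forecast of 44.0 kcal/mol for the barrier in electronic energy above the separated molecules at ωB97M-V/def2-TZVP//B3LYP-D3(BJ)/def2-SVP in the gas phase lies 20.2 kcal/mol under the calculated value.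

Split into its two partners, the transition state shows that the electronic distortion energy of partner A at B3LYP-D3(BJ)/def2-SVP in the gas phase, 30.1 kcal/mol, is smaller than that of partner B, 71.4 kcal/mol. Set against that distortion stands an electronic interaction energy of -45.5 kcal/mol between the two distorted partners at the transition state at B3LYP-D3(BJ)/def2-SVP in the gas phase. As for the frontier orbitals of the separated partners, the gap from the HOMO of partner A to the LUMO of partner B at B3LYP-D3(BJ)/def2-SVP, 7.8 eV, and the gap from the HOMO of partner B to the LUMO of partner A at B3LYP-D3(BJ)/def2-SVP, 7.7 eV, are about the same.

The geometry of the ring is the next question. The optimised structure has N9-C4 measuring 1.44 Å at the transition state, beside N9-C4 measuring 1.41 Å at the product end of the path. The blind forecast of 1.62 Å for N9-C4 at the transition state is 0.18 Å longer than the calculated value. The breaking bond starts from C1-N9 measuring 1.45 Å at the reactant end of the path and reaches C1-N9 measuring 2.01 Å at the transition state. The forecast of 1.95 Å for C1-N9 is 0.06 Å shorter than the calculated value and counts as a hit. The remaining forming bond shows C1-N7 measuring 2.26 Å, beside C1-N7 measuring 1.44 Å at the product end of the path.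

Electrons and bond orders complete the description of the saddle point. By bond order is meant the Wiberg bond order in the IAO basis, by charge the IAO charge, at B3LYP-D3(BJ)/def2-SVP. Partner B has given up 0.25 e of charge at the transition state, and partner A has taken up 0.25 e of charge at the transition state. N9-C4 stands at 89% of its change in bond order at the transition state. In the same structure, C1-N7 stands at 38% of its change in bond order. For the breaking bond, C1-N9 stands at 55% of its change in bond order. On average the three forming and breaking bonds stand at 61% of their change in bond order. The blind forecast that the transition state would be late holds: the transition state is late.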